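Take `C[C:5]1([C:9](=O)c2ncco2)[CH:3]=[CH:2][CH:1]=[CH:8]1>>C[C:5]1=[CH:8][CH:1]=[CH:2][C@H:3]1[C:9](=O)c1ncco1`: the new bond C9-C3 has to form and the old bond C9-C5 has to break. I read the drawing the way I read any scheme. The ring has five carbons, C5, C3, C2, C1 and C8. On the left, C5 carries the methyl group and the acyl group, whose carbonyl carbon C9 bears the oxazole ring. C3 stands next to C5 in that ring. On the right, C5 keeps its methyl group and C3 holds the acyl group. The ring's double bonds have to shift as well: C3-C2 drops to a single bond, C1-C8 drops to a single bond, C5-C8 rises to a double bond and C2-C1 rises to a double bond.

As drawn, from left to right, this step is a [1,5]-sigmatropic shift of an acyl group around a cyclopentadiene ring.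

The saddle point and the minima on both sides were optimised at B3LYP-D3(BJ)/def2-SVP in the gas phase, and each other level here is a single point on those geometries. What I want to know is plain. How high is the barrier, and how far does that number differ from level to level? Where does the product end up against the reactant?

For the energies, the level is B3LYP-D3(BJ)/def2-SVP in the gas phase, the energies are given in electronic energy and a barrier is counted from the reactant at its lowest located minimum, unless something else is named. Carrying the acyl group across to C3 costs a barrier of 20.9 kcal/mol above the reactant at its lowest located minimum, in electronic energy at B3LYP-D3(BJ)/def2-SVP in the gas phase. The basis sets come first, and a single point gives a barrier of 21.0 kcal/mol above the reactant at its lowest located minimum, in electronic energy at B3LYP-D3(BJ)/6-31G(d)//B3LYP-D3(BJ)/def2-SVP in the gas phase. The next basis set brings a barrier of 21.2 kcal/mol above the reactant at its lowest located minimum, in electronic energy at B3LYP-D3(BJ)/def2-TZVP//B3LYP-D3(BJ)/def2-SVP in the gas phase. Among the other functionals, the calculation has a barrier of 18.1 kcal/mol above the reactant at its lowest located minimum, in electronic energy at PBE0-D3(BJ)/def2-SVP//B3LYP-D3(BJ)/def2-SVP in the gas phase. Last in the series stands a barrier of 22.2 kcal/mol above the reactant at its lowest located minimum, in electronic energy at ωB97M-V/def2-TZVP//B3LYP-D3(BJ)/def2-SVP in the gas phase.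

Now the far end of the path, in the same order. The geometry's own level gives a -4.9 kcal/mol reaction energy between the reactant and the product, each at its lowest located minimum, in electronic energy at B3LYP-D3(BJ)/def2-SVP in the gas phase. The basis sets give a -4.7 kcal/mol reaction energy between the reactant and the product, each at its lowest located minimum, in electronic energy at B3LYP-D3(BJ)/6-31G(d)//B3LYP-D3(BJ)/def2-SVP in the gas phase, and then a -4.9 kcal/mol reaction energy between the reactant and the product, each at its lowest located minimum, in electronic energy at B3LYP-D3(BJ)/def2-TZVP//B3LYP-D3(BJ)/def2-SVP in the gas phase. From the other functionals comes a -5.2 kcal/mol reaction energy between the reactant and the product, each at its lowest located minimum, in electronic energy at PBE0-D3(BJ)/def2-SVP//B3LYP-D3(BJ)/def2-SVP in the gas phase. The series closes with a -3.9 kcal/mol reaction energy between the reactant and the product, each at its lowest located minimum, in electronic energy at ωB97M-V/def2-TZVP//B3LYP-D3(BJ)/def2-SVP in the gas phase.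

How far does each barrier stand from the one at the geometry's own level? Taking the basis sets in turn, with B3LYP-D3(BJ)/def2-SVP as the reference, B3LYP-D3(BJ)/6-31G(d)//B3LYP-D3(BJ)/def2-SVP moves the barrier, counted from the reactant at its lowest located minimum, by no more than 0.1 kcal/mol, in electronic energy in the gas phase: the two values count as about the same. For the next basis set, with B3LYP-D3(BJ)/def2-SVP as the reference, B3LYP-D3(BJ)/def2-TZVP//B3LYP-D3(BJ)/def2-SVP moves the barrier, counted from the reactant at its lowest located minimum, by no more than 0.3 kcal/mol, in electronic energy in the gas phase: the two values count as about the same. The other functionals come next, and here with B3LYP-D3(BJ)/def2-SVP as the reference, PBE0-D3(BJ)/def2-SVP//B3LYP-D3(BJ)/def2-SVP gives a barrier, counted from the reactant at its lowest located minimum, that is 2.8 kcal/mol lower, in electronic energy in the gas phase. For the last level in the series, with B3LYP-D3(BJ)/def2-SVP as the reference, ωB97M-V/def2-TZVP//B3LYP-D3(BJ)/def2-SVP gives a barrier, counted from the reactant at its lowest located minimum, that is 1.3 kcal/mol higher, in electronic energy in the gas phase.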